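Which bonds have to be made and which broken, and between which labelled atoms, in `FC(F)[C:1]#[N+:4][S-:6].CCO[CH:2]=[C:9](C)C>>CCO[C@@H:2]1[C:1](C(F)F)=[N:4][S:6][C:9]1(C)C`?

As drawn, from left to right, this step is a 1,3-dipolar cycloaddition of a nitrile sulfide to an alkene.

C1-C2 and S6-C9 are the two bonds that form. No bond breaks as drawn. C1-N4 drops to a double bond, and C2-C9 drops to a single bond.

What does the nitrile sulfide `FC(F)[C:1]#[N+:4][S-:6]` bring to these changes? Its three reacting atoms are linked in a chain: C1 is triply bonded to N4, and N4 is bonded to S6. N4 carries a formal positive charge and S6 a formal negative charge. C1 bears a difluoromethyl group, whose carbon holds two fluorine atoms and one hydrogen atom.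

What does the alkene `CCO[CH:2]=[C:9](C)C` bring? Its double bond joins C2 to C9, and the two carbons are substituted differently. C2 bears an ethoxy group, attached through oxygen, and one hydrogen atom. C9 bears two methyl groups and no hydrogen atom.

Which end of one molecule is joined to which end of the other? The carbon end of the nitrile sulfide, C1, is joined to C2, the alkene carbon with the ethoxy group. The sulfur end, S6, is joined to C9, the alkene carbon with the two methyl groups.

What is new in the product `CCO[C@@H:2]1[C:1](C(F)F)=[N:4][S:6][C:9]1(C)C`? It holds a five-membered ring of three carbon atoms, one nitrogen atom and one sulfur atom, and it carries no formal charges. C2 is now a stereocentre, drawn with one configuration, and C9 now bears sulfur beside its two methyl groups.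

Counted from the separated molecules; in this class two molecules meet at the saddle point; all at B3LYP-D3(BJ)/def2-SVP in the gas phase, the geometries and harmonic frequencies too.

The energy that vibrations keep at absolute zero, the zero-point energy, differs between starting point and saddle point: that difference is added.

A correction of +0.7 kcal/mol leads from 2.9 kcal/mol in electronic energy to 3.6 kcal/mol with zero-point energy.

491 reactions counted for the class: a median correction of +1.0 kcal/mol, four in five between +0.7 kcal/mol and +1.3 kcal/mol.

Among these reactions a correction of +1.0 kcal/mol brought the electronic barrier to the one with zero-point energy, within a margin of 0.3 kcal/mol, in at least four cases in five.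

Here: 2.9 kcal/mol plus 1.0 kcal/mol makes 3.9 kcal/mol, against 3.6 kcal/mol computed: 0.3 kcal/mol apart, inside the margin.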